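Let us begin where a first look begins, with the drawing on the board: `C/[N:6]=[CH:1]/[O:2][c:4]1ccc(-c2ccc(Br)cc2)cn1>>C[N:6]([CH:1]=[O:2])[c:4]1ccc(-c2ccc(Br)cc2)cn1`. The forecaster thought at once of a pyridine carbon passing from oxygen to nitrogen. We can read the same bookkeeping off the structures. C4 is the ring carbon next to the pyridine nitrogen, and it carries O2 on the left of the arrow and N6 on the right. C1 bears one hydrogen and sits between O2 and N6 on both sides. N6 carries a methyl group throughout, and a bromophenyl group stands on the pyridine ring. So C4-N6 forms and C4-O2 breaks, while C1-N6 drops to a single bond and O2-C1 rises to a double bond. The step drawn here, read from left to right, is a Chapman rearrangement.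

Now let us follow the forecaster, who has only these drawings and the list of changing bonds. The forecaster pictured N6 attacking C4 as a nucleophile, with O2 as the leaving group. It pictured N6, C1, O2 and C4 held in a small ring at the saddle point. The forecaster reasoned that the pyridine nitrogen next to C4 would take up negative charge gathering on the ring, and that this should ease the passage. It expected the bromophenyl group to help a little more through conjugation. It thought the methyl group should make N6 a slightly better nucleophile. The forecaster argued that the small ring and the partial disturbance of the pyridine ring at C4 would push back against all of these helps. From that balance the forecaster inferred a figure for the barrier.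

Then came the question of where the saddle point should sit. It reasoned that the strong exothermicity of the change should pull the saddle point toward the reactant side. It argued that the small ring should still force both partial bonds to similar and intermediate lengths. The forecaster judged that each of C4-N6 and C4-O2 would stand at a stretched partial length, and it concluded that the transition state would be central.

Now we turn to the calculation, and we settle our energy scale on the board. The level is ωB97X-D/def2-TZVP//B3LYP-D3(BJ)/def2-SVP in the gas phase, the energies are given in enthalpy and a barrier is counted from the reactant at its lowest located minimum, unless something else is named. Let us note the continuum media in passing. The barrier, counted from the reactant at its lowest located minimum, falls by 1.9 kcal/mol on the way from the gas phase into the SMD (solvation model based on density) continuum model of toluene, at B3LYP-D3(BJ)/def2-SVP, in electronic energy. The barrier, counted from the reactant at its lowest located minimum, falls by 3.1 kcal/mol on the way from the gas phase into the SMD (solvation model based on density) continuum model of acetonitrile, at B3LYP-D3(BJ)/def2-SVP, in electronic energy. Now the height of the saddle point itself. Level after level on the same structures (the saddle point and the minima on both sides, from B3LYP-D3(BJ)/def2-SVP), the barrier in enthalpy above the reactant at its lowest located minimum in the gas phase reads 37.9 kcal/mol at B3LYP-D3(BJ)/def2-SVP, 38.1 kcal/mol at B3LYP-D3(BJ)/6-31G(d), 41.5 kcal/mol at M06-2X/6-31G(d), 38.5 kcal/mol at ωB97X-D/def2-SVP and 38.1 kcal/mol at ωB97X-D/def2-TZVP. The blind forecast of 31.0 kcal/mol for the barrier in enthalpy above the reactant at its lowest located minimum at ωB97X-D/def2-TZVP//B3LYP-D3(BJ)/def2-SVP in the gas phase came out 7.1 kcal/mol too low. The other end of the path gives a -22.5 kcal/mol reaction energy between the reactant and the product, each at its lowest located minimum, in enthalpy at ωB97X-D/def2-TZVP//B3LYP-D3(BJ)/def2-SVP in the gas phase.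

We go back to the saddle point and look at the carbon in transit between the two heteroatoms. On the oxygen side the path opens with C4-O2 at 1.38 Å at the reactant end of the path, and the optimised saddle point has C4-O2 at 1.71 Å at the transition state. The forecast of 1.80 Å for C4-O2 came out 0.09 Å too long, which counts as a hit. On the nitrogen side the same structure has C4-N6 at 1.83 Å. As for this new bond, the forecast of 1.95 Å for C4-N6 came out 0.12 Å too long, which counts as a hit. The path closes with C4-N6 at 1.41 Å at the product end of the path.

Lengths alone leave us wanting the electrons, so we write down one more convention. By bond order is meant the Wiberg bond order in the IAO basis, by charge the IAO charge, at B3LYP-D3(BJ)/def2-SVP. The two bonds at C4 show a bond order of 0.49 for C4-N6 at the transition state and a bond order of 0.55 for C4-O2. Around C1 the calculation has a bond order of 1.30 for O2-C1 and a bond order of 1.60 for C1-N6.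

Atom by atom, the charges come next. For C4 we write a charge of 0.32 e on C4 at the reactant end of the path and a charge of 0.35 e on C4 at the transition state. For O2 the pair is a charge of -0.32 e on O2 at the reactant end of the path and a charge of -0.38 e on O2 at the transition state. For N6 we have a charge of -0.31 e on N6 at the reactant end of the path and a charge of -0.22 e on N6 at the transition state.

How do the two bonds at C4 travel along the path? Along the path the bonds change in one stage, and along the path C4-N6 and C4-O2 change together. C4-N6 stands at 46% of its change in bond order at the transition state, and C4-O2 stands at 43% of its change in bond order. On average the two forming and breaking bonds stand at 44% of their change in bond order. On the position of the transition state, the blind forecast that the transition state would be central holds: the transition state is central.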